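What happens to the bonds of this bicyclic molecule when it reacts, and how high is the barrier?

The drawing carries its groups on and next to the labelled atoms: `COC(=O)[C@H]1[C@H](c2ccco2)[C@H:7]2[CH:3]=[CH:9][C@@H:1]1[C:4](=O)[O:2]2>>O=[C:4]=[O:2].COC(=O)[C@H]1[C@H](c2ccco2)[CH:7]=[CH:3][CH:9]=[CH:1]1`. The step drawn here, read from left to right, is a retro-Diels-Alder loss of carbon dioxide from the bicyclic adduct of a 2-pyrone and an alkene.

In the reactant, C1 and C7 are the two bridgehead carbons, and each bears one hydrogen. Three bridges join them. One is a cyclic ester: C1 is bonded to the carbonyl carbon C4, and the ring oxygen O2 links C4 to C7. Another is an alkene, with C9 bonded to C1, C3 bonded to C7, and a double bond between C9 and C3. The third is a pair of saturated carbons without labels, each bearing one hydrogen. The one bonded to C1 bears a methyl ester group, and the one bonded to C7 bears a furan ring, attached through the ring carbon next to the furan oxygen.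

Two bonds break, C1-C4 and C7-O2. C4 and O2 depart with the carbonyl oxygen as carbon dioxide, and O2-C4 rises to a double bond. The six-membered carbocycle that remains carries a new diene: C1-C9 rises to a double bond, C3-C7 rises to a double bond, and C9-C3 drops to a single bond. C1 and C7 are now alkene carbons, each bearing one hydrogen.

Gas phase, electronic energies, barriers from the reactant at its lowest located minimum; the geometries come from B3LYP-D3(BJ)/def2-SVP. From M06-2X/def2-TZVP to ωB97M-V/def2-TZVP this step's barrier goes from 39.5 kcal/mol to 38.9 kcal/mol: by -0.6 kcal/mol. In its class, 244 steps computed alike, the same change comes to -0.5 kcal/mol in the median and to between -0.7 kcal/mol and -0.2 kcal/mol in eight of ten: this step lies inside that span. Add the class's median to a barrier at M06-2X/def2-TZVP: in eight of ten or more of these steps the sum lay within 0.3 kcal/mol of the barrier at ωB97M-V/def2-TZVP; on a next step of the class allow for as much. With nothing added this step's barriers at M06-2X/def2-TZVP and at ωB97M-V/def2-TZVP lie 0.6 kcal/mol apart; with the median added the sum reads 39.0 kcal/mol and misses by 0.1 kcal/mol: within the allowance. The 244 steps counted include this step.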